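`c1c[cH:1][n:5][n:7][cH:6]1.CC(C)(C1CC1)[C:4]#[CH:2]`

Note to self: read the reacting atoms off the drawing. In the ring, C1 and C6 each carry one hydrogen, and each is bonded to a ring nitrogen: C1 to N5, C6 to N7, with N5 and N7 bonded to each other. On the alkyne, C2 is the terminal carbon and carries one hydrogen, while C4 carries a quaternary carbon with two methyl groups and a cyclopropyl ring. The step as drawn is `c1c[cH:1][n:5][n:7][cH:6]1.CC(C)(C1CC1)[C:4]#[CH:2]>>CC(C)(C1CC1)[c:4]1[cH:1]cc[cH:6][cH:2]1.[N:7]#[N:5]`. The new bonds are C6-C2 and C1-C4; the bonds that break are C6-N7 and N5-C1. N5 and N7 leave as dinitrogen, and the product's six-membered ring holds C1, C4, C2, C6 and the two ring carbons with no label.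

The step drawn here, read from left to right, is a Diels-Alder reaction of a triazine or pyridazine with an alkyne in which dinitrogen leaves in the same kinetic step. From the saddle point the path followed at this level leads down to the aromatic ring and dinitrogen and passes the bicyclic adduct's geometry without stopping at a minimum.

The saddle point and the minima on both sides were optimised at B3LYP-D3(BJ)/def2-SVP in gas phase, and every other level here is a single point on those structures. How high is the barrier at that level, and how far does the number differ at each of the others? Energies are given in electronic energy at B3LYP-D3(BJ)/def2-SVP in the gas phase and a barrier is counted from the separated molecules, unless something else is named.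

Take the other levels by name, one functional after another, and one basis set after another within a pair. Start with the pair that shares one functional. Going from B3LYP-D3(BJ)/def2-SVP to M06-2X/6-311+G(d,p)//B3LYP-D3(BJ)/def2-SVP, in electronic energy in the gas phase, raises the barrier, counted from the separated molecules, by 2.1 kcal/mol. For the other basis set of that pair, going from B3LYP-D3(BJ)/def2-SVP to M06-2X/6-31G(d)//B3LYP-D3(BJ)/def2-SVP, in electronic energy in the gas phase, moves the barrier, counted from the separated molecules, by 0.7 kcal/mol: the two values count as about the same. The next pair also shares one functional. Going from B3LYP-D3(BJ)/def2-SVP to PBE0-D3(BJ)/def2-SVP//B3LYP-D3(BJ)/def2-SVP, in electronic energy in the gas phase, lowers the barrier, counted from the separated molecules, by 3.2 kcal/mol. For its other basis set, going from B3LYP-D3(BJ)/def2-SVP to PBE0-D3(BJ)/def2-TZVP//B3LYP-D3(BJ)/def2-SVP, in electronic energy in the gas phase, moves the barrier, counted from the separated molecules, by 0.9 kcal/mol: the two values count as about the same. The remaining level has a functional of its own, and going from B3LYP-D3(BJ)/def2-SVP to ωB97M-V/def2-TZVP//B3LYP-D3(BJ)/def2-SVP, in electronic energy in the gas phase, raises the barrier, counted from the separated molecules, by 3.2 kcal/mol.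

Now the barriers themselves, in the same order, with the geometry's own level at the head of the list. For this saddle point, one set of structures, the saddle point and the minima on both sides as optimised at B3LYP-D3(BJ)/def2-SVP, gives a barrier in electronic energy above the separated molecules in the gas phase of 28.0 kcal/mol at B3LYP-D3(BJ)/def2-SVP, 30.1 kcal/mol at M06-2X/6-311+G(d,p), 28.7 kcal/mol at M06-2X/6-31G(d), 24.8 kcal/mol at PBE0-D3(BJ)/def2-SVP, 27.1 kcal/mol at PBE0-D3(BJ)/def2-TZVP and 31.2 kcal/mol at ωB97M-V/def2-TZVP.

And the two ends of the step, the separate molecules on each side: what lies between them at each level? The list opens with a reaction energy of -95.6 kcal/mol at B3LYP-D3(BJ)/def2-SVP in the gas phase, in electronic energy, between the separate, relaxed molecules of the two sides. The pair that came up to start with brings a reaction energy of -96.3 kcal/mol at M06-2X/6-311+G(d,p)//B3LYP-D3(BJ)/def2-SVP in the gas phase, in electronic energy, between the separate, relaxed molecules of the two sides. Its partner has a reaction energy of -96.7 kcal/mol at M06-2X/6-31G(d)//B3LYP-D3(BJ)/def2-SVP in the gas phase, in electronic energy, between the separate, relaxed molecules of the two sides. Next in line stands a reaction energy of -97.3 kcal/mol at PBE0-D3(BJ)/def2-SVP//B3LYP-D3(BJ)/def2-SVP in the gas phase, in electronic energy, between the separate, relaxed molecules of the two sides. Its partner has a reaction energy of -95.5 kcal/mol at PBE0-D3(BJ)/def2-TZVP//B3LYP-D3(BJ)/def2-SVP in the gas phase, in electronic energy, between the separate, relaxed molecules of the two sides. The remaining level closes the list with a reaction energy of -97.7 kcal/mol at ωB97M-V/def2-TZVP//B3LYP-D3(BJ)/def2-SVP in the gas phase, in electronic energy, between the separate, relaxed molecules of the two sides.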